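`CCC(=O)[C:3]1=[CH:6][CH2:8][C:4](=O)[O:5][C@@H:7]1C`

The reactant is a six-membered lactone ring with one oxygen atom and five carbons. C7 carries a methyl group and one hydrogen, and it is bonded to the ring oxygen O5 and to C3. C3 carries a propanoyl group and is joined to C6 by a double bond. C6 carries one hydrogen and is bonded to the methylene carbon C8. C8 is bonded to the lactone carbonyl carbon C4, and C4 is bonded to O5.

The step as drawn is `CCC(=O)[C:3]1=[CH:6][CH2:8][C:4](=O)[O:5][C@@H:7]1C>>CCC(=O)/[C:3]([CH:6]=[CH2:8])=[CH:7]\C.O=[C:4]=[O:5]`.

The step drawn here, read from left to right, is a retro-hetero-Diels-Alder loss of carbon dioxide from a 3,6-dihydro-2-pyranone to a diene.

Two bonds break, C8-C4 and C7-O5. C8-C6 rises to a double bond, C3-C7 rises to a double bond, O5-C4 rises to a double bond, and C6-C3 drops to a single bond. On the right of the arrow, C3 still carries the propanoyl group and C7 still carries the methyl group. The four ring atoms that stay behind make up the diene chain, in the order C7, C3, C6, C8. C4, O5 and the carbonyl oxygen make up the carbon dioxide.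

The forecaster reasoned that six electrons would move in a cycle. It concluded that a single concerted transition state should lie on a path of one stage. The two breaking bonds were thought to be unequal. The forecaster pictured C7-O5 as a weak and polarizable bond whose cleavage would be helped by developing allylic delocalization and by the methyl group. O5 was thought to gain carboxylate-like negative character in that cleavage. C8-C4 was mistakenly thought to be an ordinary carbon-carbon bond with no such help, though it too is allylic. The forecaster concluded that C7-O5 should stretch ahead of C8-C4.

The forecaster reasoned that two sigma bonds would have to lengthen before the new pi bonds could form, and it judged the barrier from that demand. The forecaster reasoned that the propanoyl ketone would disfavor positive charge at C7 but would also conjugate with the forming diene. It judged that these effects should roughly offset each other in the barrier. The forecaster reasoned that gained conjugation and the stability of carbon dioxide would offset the loss of two sigma bonds, and it concluded that the transition state would lie roughly midway.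

The path itself comes next. What follows is electronic energy at B3LYP-D3(BJ)/def2-SVP in the gas phase wherever nothing else is named, with each barrier counted from the minimum at the reactant end of the path. Charges are IAO charges and bond orders are Wiberg bond orders in the IAO basis.

The atoms to look at along the path are the pairs at the two breaking ring bonds, C8-C4 and C7-O5. Their distances and bond orders give the state of the ring at each point. 4% into the stretch of the path in which the bonds change, the electronic energy at B3LYP-D3(BJ)/def2-SVP in the gas phase stands at 14.9 kcal/mol above the minimum at the reactant end of the path; C8-C4 is 1.53 Å long (bond order 0.93), C7-O5 is 1.63 Å long (0.81).

The next look goes to the same pair of bonds at the middle of the stretch. 50% into that stretch the energy stands at 38.2 kcal/mol; C8-C4 is 1.78 Å long (bond order 0.61), C7-O5 is 2.15 Å long (0.31).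

The point at 50% of that stretch is not the path's end: its energy stands 34.9 kcal/mol above the minimum at the product end of the path. The step has a reaction energy in electronic energy between the minima at the two ends of the path at B3LYP-D3(BJ)/def2-SVP in the gas phase that comes to 3.3 kcal/mol.

Where on this path does the highest point stand? The transition state comes at 54% of the stretch of the path in which the bonds change. That saddle point gives a barrier in electronic energy above the minimum at the reactant end of the path at B3LYP-D3(BJ)/def2-SVP in the gas phase that comes to 38.5 kcal/mol. Beside it stands a barrier in electronic energy above the minimum at the reactant end of the path at ωB97M-V/def2-TZVP//B3LYP-D3(BJ)/def2-SVP in the gas phase that comes to 44.1 kcal/mol.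

The blind forecast of 36.0 kcal/mol for the barrier in electronic energy above the minimum at the reactant end of the path at B3LYP-D3(BJ)/def2-SVP in the gas phase came out 2.5 kcal/mol too low. For the placing of the saddle point on the path, the blind forecast that the transition state would be central holds: judged by how far the bond changes have come, the transition state is central.

Do the two breaking bonds change together or one after the other? C7-O5 reaches half of its change at 41% of the stretch of the path in which the bonds change, and C8-C4 reaches half of its change at 58% of that stretch. And at the saddle point itself, which of the two has come further? At the transition state, C8-C4 is less advanced than C7-O5. As to the sequence, the blind forecast that C7-O5 would change before C8-C4 along the path holds: along the path C8-C4 lags behind C7-O5.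

The forecast that the path would run in one stage holds: the path has a single stage.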